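`C/[N+:8]([CH2-:9])=[CH:6]/C#N.CO[CH:3]=[CH2:5]`

The bonds to make, C6-C5 and C9-C3, can be read straight off `C/[N+:8]([CH2-:9])=[CH:6]/C#N.CO[CH:3]=[CH2:5]>>CO[C@H:3]1[CH2:9][N:8](C)[C@H:6](C#N)[CH2:5]1`. As drawn, from left to right, this step is a 1,3-dipolar cycloaddition of an azomethine ylide to an alkene. No bond has to break outright. Each new bond joins an end of the ylide to an end of the alkene. The ylide, `[CH2-:9]/[N+:8](C)=[CH:6]\C#N`, is a chain of three atoms with N8 in the middle. N8 carries the formal plus charge and a methyl group, and it is drawn with a double bond to C6. Its other neighbour, C9, is a methylene end with the formal minus charge. C6 holds one hydrogen and the cyano group. The alkene, `[CH2:5]=[CH:3]OC`, is methyl vinyl ether. C3 holds one hydrogen and the methoxy group, attached through its oxygen, and C5 is a methylene end with two hydrogens. C5-C3 drops to a single bond, and so does N8-C6. The product, `CO[C@@H:3]1[CH2:5][C@@H:6](C#N)[N:8](C)[CH2:9]1`, is a neutral five-membered ring of one nitrogen and four carbons, with the formal charges gone. In it C3 bears the methoxy group, C6 the cyano group and N8 its methyl group, and C3 and C6 are drawn as stereocentres. Both barriers count from the separated molecules, at B3LYP-D3(BJ)/def2-SVP, with geometries and harmonic frequencies of that level, as ideal gases at 298.15 K and 1 atm each; in this class two molecules meet at the saddle point. Three terms lead from the electronic barrier to the free energy of activation: zero-point energy, thermal enthalpy, and minus the temperature times the entropy, each as a change. This step's barrier is 3.8 kcal/mol in electronic energy and 18.1 kcal/mol in free energy: a correction of +14.3 kcal/mol. Two molecules become one unit at the saddle point, so free motion turns into vibration: the entropy term alone comes to +13.8 kcal/mol. 62 steps of the class are counted: their median correction is +14.4 kcal/mol, and four of five run from +13.5 kcal/mol to +15.2 kcal/mol; this step's correction lies inside that range. With 14.4 kcal/mol added, the electronic barrier met the barrier in free energy within 0.9 kcal/mol in at least four of five counted steps; the same serves for a further step of the class. For this step the sum is 18.2 kcal/mol, the computed barrier 18.1 kcal/mol: a gap of 0.1 kcal/mol, inside the margin.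

How often such an estimate holds was counted on some computed cases of the class; for further cases it may hold less often.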